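Start with what is drawn, the way you would look over two reagents before mixing them. One molecule is `C1CC1[N+:9](=[CH2:1])[O-:6]`, a nitrone. C1 is a bare methylene end, double-bonded to N9, and N9 also bears the cyclopropyl group and the oxygen O6. N9 carries the formal plus charge and O6 the formal minus charge. The other molecule is `COC(=O)C[C:2]#[C:8]C`, an internal alkyne with no hydrogen on either carbon of the triple bond. C8 carries a plain methyl group. C2 carries a methylene that leads on to a methyl ester, which places the ester group one carbon away from the triple bond.

The nitrone can add across this triple bond in two ways, and the only difference is which alkyne carbon meets which end of the nitrone. Path 2 is drawn as `C1CC1[N+:9](=[CH2:1])[O-:6].COC(=O)C[C:2]#[C:8]C>>COC(=O)C[C:2]1=[C:8](C)[O:6][N:9](C2CC2)[CH2:1]1`: C1-C2 forms and O6-C8 forms. Path 1 is drawn as `C1CC1[N+:9](=[CH2:1])[O-:6].COC(=O)C[C:2]#[C:8]C>>COC(=O)C[C:2]1=[C:8](C)[CH2:1][N:9](C2CC2)[O:6]1`: C1-C8 forms and O6-C2 forms. In both, C1-N9 drops to a single bond, C2-C8 drops to a double bond and a ring of five atoms closes. The two products are regioisomers. In path 2 the ring oxygen sits on the carbon with the methyl group, and in path 1 it sits on the carbon with the ester arm.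

From these structures alone, the forecaster reasoned that the bias between the two alkyne ends would be mild. It reasoned that the ester group would pull weakly through the methylene, and that C2 would be slightly poorer in electrons than C8, a ranking that is probably mistaken, since such a pull tends to leave the far carbon, C8, the poorer one. The forecaster thought that the methyl group would act as a weak donor on C8. The forecaster mistook C1 for the nucleophilic end, which in a nitrone is the oxygen, and on that basis it argued that C1 should bond to C2 while O6 should bond to C8. The forecaster thought that the ester arm would sit better beside the small methylene end than beside O6. The forecaster expected that path 2 would have the lower barrier, and it judged that the two transition states would lie close in energy.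

For the energies, unless something else is named, barriers are counted from the separated molecules and given in electronic energy, in the gas phase, at ωB97M-V/def2-TZVP//B3LYP-D3(BJ)/def2-SVP. On the order of the two barriers, the blind forecast that path 2 would have the lower barrier holds: the barrier in electronic energy above the separated molecules at ωB97M-V/def2-TZVP//B3LYP-D3(BJ)/def2-SVP in the gas phase on path 2, 12.7 kcal/mol, is lower than that on path 1, 13.9 kcal/mol. The blind forecast of 1.5 kcal/mol for the gap by which path 2 would lie below the other, both barriers taken in electronic energy above the separated molecules at ωB97M-V/def2-TZVP//B3LYP-D3(BJ)/def2-SVP in the gas phase, came out 0.3 kcal/mol too large, which counts as a hit.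

In the calculation, the barrier in electronic energy above the separated molecules at ωB97M-V/def2-TZVP//B3LYP-D3(BJ)/def2-SVP in the gas phase of path 2 lies 1.2 kcal/mol below that of path 1, and path 2 is favoured over path 1, of the paths computed.

What do the two transition states look like? In each one the reacting atoms form a ring of five atoms. The charges are IAO charges and the bond orders are of Wiberg's kind, in the IAO basis, at B3LYP-D3(BJ)/def2-SVP. The transition state is early in both paths. The two paths are about the same in the mean share of their change in bond order that the two forming bonds have made, the charge on C1, the charge on O6 and the synchronicity, all at the transition state.

What differs sits on the two alkyne carbons, the atoms that swap partners between the paths. In path 1, C8 is the carbon meeting C1 and C2 is the carbon meeting O6, and the optimised structure carries -0.08 e on C8 at the transition state of path 1 and 0.01 e on C2. In path 2 the partners are swapped, with C2 meeting C1 and C8 meeting O6, and there the structure carries -0.11 e on C2 at the transition state of path 2 and 0.02 e on C8.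

Past the transition states, both paths run on to their ring products. For those products, the reaction energy in electronic energy between the separate, relaxed molecules of the two sides at ωB97M-V/def2-TZVP//B3LYP-D3(BJ)/def2-SVP in the gas phase on path 1, -52.1 kcal/mol, and that on path 2, -52.4 kcal/mol, are about the same. A second look at the barriers comes from the method used for the geometries: the barrier in electronic energy above the separated molecules at B3LYP-D3(BJ)/def2-SVP in the gas phase on path 1, 8.0 kcal/mol, and that on path 2, 7.4 kcal/mol, are about the same.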